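`C[C:8](C[CH:3](N)[CH:6]=[CH2:1])=[O:7]`

Two bonds have to be made and two have to be given up. C3-C8 forms and closes a ring of three carbon atoms. O7-H1 forms and turns the carbonyl oxygen into a hydroxyl group. C3-C6 breaks, which frees the vinyl group from the carbon that bears the amino group. C1-H1 breaks at the end of that vinyl group. The starting molecule is `C[C:8](C[CH:3](N)[CH:6]=[CH2:1])=[O:7]`, and what leaves it are `C[C:8]1([OH:7])C[CH:3]1N` and `[CH:1]#[CH:6]`.

What happens to the bonds in between? C8-O7 drops to a single bond. The drawn structures show C6-C1 as a double bond in the reactant and as a triple bond in the two-carbon fragment.

How do the reacting atoms meet? Going round from C1 over H1, O7, C8, C3 and C6 back to C1, the reacting atoms form a ring of six atoms at the saddle point. This saddle point and the minima on both sides of it were optimised at B3LYP-D3(BJ)/def2-SVP.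

How high is the climb to this saddle point? A convention comes before any energy: barriers are counted from the minimum at the reactant end of the path; unless something else is named they are given in electronic energy, in the gas phase, at B3LYP-D3(BJ)/def2-SVP. The calculation gives a barrier in electronic energy above the minimum at the reactant end of the path at B3LYP-D3(BJ)/def2-SVP in the gas phase that comes to 96.3 kcal/mol. Between the two ends of the path it gives a 61.1 kcal/mol reaction energy in electronic energy between the minima at the two ends of the path at B3LYP-D3(BJ)/def2-SVP in the gas phase.

What does the level next in name give, on the same set of structures? The calculation gives a barrier in electronic energy above the minimum at the reactant end of the path at B3LYP/def2-SVP//B3LYP-D3(BJ)/def2-SVP in the gas phase that comes to 96.8 kcal/mol. Set against the starting value, going from B3LYP-D3(BJ)/def2-SVP to B3LYP/def2-SVP//B3LYP-D3(BJ)/def2-SVP, in electronic energy in the gas phase, moves the barrier, counted from the minimum at the reactant end of the path, by 0.5 kcal/mol, which counts as about the same. For the two ends of the path the calculation gives a 59.3 kcal/mol reaction energy in electronic energy between the minima at the two ends of the path at B3LYP/def2-SVP//B3LYP-D3(BJ)/def2-SVP in the gas phase.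

How much does the number move at the third level? Here the calculation gives a barrier in electronic energy above the minimum at the reactant end of the path at M06-2X/def2-TZVP//B3LYP-D3(BJ)/def2-SVP in the gas phase that comes to 95.7 kcal/mol. By the calculation, going from B3LYP-D3(BJ)/def2-SVP to M06-2X/def2-TZVP//B3LYP-D3(BJ)/def2-SVP, in electronic energy in the gas phase, moves the barrier, counted from the minimum at the reactant end of the path, by 0.6 kcal/mol, which counts as about the same. Alongside it stands a 51.1 kcal/mol reaction energy in electronic energy between the minima at the two ends of the path at M06-2X/def2-TZVP//B3LYP-D3(BJ)/def2-SVP in the gas phase.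

And at the fourth level? The calculation gives a barrier in electronic energy above the minimum at the reactant end of the path at ωB97M-V/def2-TZVP//B3LYP-D3(BJ)/def2-SVP in the gas phase that comes to 99.0 kcal/mol. With it comes a 55.1 kcal/mol reaction energy in electronic energy between the minima at the two ends of the path at ωB97M-V/def2-TZVP//B3LYP-D3(BJ)/def2-SVP in the gas phase. As for the shift, going from B3LYP-D3(BJ)/def2-SVP to ωB97M-V/def2-TZVP//B3LYP-D3(BJ)/def2-SVP, in electronic energy in the gas phase, raises the barrier, counted from the minimum at the reactant end of the path, by 2.7 kcal/mol.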